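In `CC(C)(C)[C:10]1=[CH:4][CH2:3][CH:2]=[CH:6][CH2:11]1>>CC(C)(C)[c:10]1[cH:4][cH:3][cH:2][cH:6][cH:11]1.[H][H]` one bond has to be made, H3-H11, and two have to be broken, H3-C3 and C11-H11. Those three are the only bonds that appear or vanish; everything else in the step is a change of bond order within the ring.

The reactant `CC(C)(C)[C:10]1=[CH:4][CH2:3][CH:2]=[CH:6][CH2:11]1` is a six-membered carbon ring holding two double bonds, C4-C10 and C6-C2, and two methylene carbons, C3 and C11. Two ring atoms separate C3 from C11 along either way round: C4 and C10 on one side, C2 and C6 on the other. H3 stands on C3 and H11 on C11, and each of these carbons keeps its other hydrogen. The tert-butyl group stands on C10, which bears no hydrogen, and no bond to that group forms or breaks.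

Take H3 from C3 and H11 from C11, and each of these two carbons has a valence to spare, which the ring takes up. C3-C4 and C3-C2 gain double-bond character, and so do C10-C11 and C11-C6. C4-C10 and C6-C2, drawn double in the reactant, become bonds of the benzene ring of the product `CC(C)(C)[c:10]1[cH:4][cH:3][cH:2][cH:6][cH:11]1`. Every ring carbon but C10 now carries one hydrogen, and C10 carries the tert-butyl group. H3 and H11 leave as the second product, `[H][H]`, in the same step.

The drawing fixes which bonds change, and it gives no energy. What remains open is how high the saddle point stands on the path that carries both hydrogens off the ring.

No structure was relaxed in a solvent: each number there rests on single points at the gas-phase geometries and is set against the gas phase; energies are electronic, at B3LYP-D3(BJ)/def2-SVP, the barrier counted from the minimum at the reactant end of the path; 0.5 kcal/mol or less counts as about the same.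

For the step that joins H3 to H11, the calculation finds a barrier of 45.0 kcal/mol in the gas phase.

The conductor-like model lowers the barrier by 0.6 kcal/mol in acetonitrile and lowers it by 0.3 kcal/mol in toluene: the second counts as about the same as in the gas phase.

SMD lowers the barrier by 0.2 kcal/mol in acetonitrile and raises it by 0.1 kcal/mol in toluene: both count as about the same as in the gas phase.

The conductor-like model and SMD lie within 0.5 kcal/mol of each other in the barrier, for each solvent.

Charges are IAO charges.

The named atoms are the ring carbons C2, C3, C4, C6, C10 and C11 and the hydrogens H3 and H11: at them H3-H11 forms, H3-C3 and C11-H11 break, and the ring bonds C3-C4, C3-C2, C10-C11, C11-C6, C4-C10 and C6-C2 change their order.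

At the transition state the named atoms bear 0.35 e less charge, signs aside, than at the reactant end of the path.

Of every 100 steps computed alike whose named atoms bear over 0.10 e less charge, signs aside, at the transition state, acetonitrile in the conductor-like model lowers the barrier in 30, leaves it about the same in 35 and raises it in 35: this step is one of the 30 with the lower barrier; in SMD acetonitrile leaves this step's barrier about the same.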